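The bonds at stake in `CC[C@H:2](C(C)C)[C:8](=O)[CH:4]=[N+:5]=[N-:3]>>CC[C@H:2](C(C)C)[CH:4]=[C:8]=O.[N:5]#[N:3]` are C2-C4, which has to be made, and C2-C8 and C4-N5, which have to be broken. As drawn, from left to right, this step is a Wolff rearrangement. The reactant `CC[C@@H:2]([C:8](=O)[CH:4]=[N+:5]=[N-:3])C(C)C` is an acyclic diazo ketone. Its carbonyl carbon C8 carries an oxygen, C2 and C4. C2 is a stereocentre and bears a hydrogen, an ethyl group and an isopropyl group. C4 bears a hydrogen and the diazo group, in which N5 has a formal positive charge and the terminal N3 a formal negative charge. On the product side stand two molecules. The ketene `CC[C@@H:2]([CH:4]=[C:8]=O)C(C)C` has C4 between C2 and C8, and C8 is doubly bonded both to C4 and to oxygen. The other molecule is dinitrogen, `[N:5]#[N:3]`, made of N5 and N3 alone and free of formal charges. C2 passes from C8 to C4, and C4-N5 is lost, which detaches N5 and N3 from the carbon skeleton. C8-C4, single in the reactant, rises to a double bond. N5-N3, drawn double in the reactant, is drawn triple in the product. Electronic energies in the gas phase are used throughout; by reaction energy is meant the difference between the separate, relaxed molecules of the two sides; one set of geometries, optimised at B3LYP-D3(BJ)/def2-SVP, serves both levels. The reaction energy of this step is -26.2 kcal/mol at B3LYP/def2-SVP, -21.9 kcal/mol at B3LYP-D3(BJ)/def2-SVP; that is a shift of +4.3 kcal/mol. Within the class, over 110 counted steps, shifts run from +2.1 kcal/mol to +3.8 kcal/mol in eight cases of ten, with a median of +3.0 kcal/mol; this step, one of those counted, lies over that span. As to a further step of the class, the estimate of the reaction energy at B3LYP-D3(BJ)/def2-SVP is the value at B3LYP/def2-SVP plus 3.0 kcal/mol, with a margin of 0.9 kcal/mol, that span's farthest reach from its median; what the margin covers is the shift's spread among the counted steps, not the error of either level. For this step the rule yields -26.2 kcal/mol plus 3.0 kcal/mol, that is -23.2 kcal/mol; the value computed at B3LYP-D3(BJ)/def2-SVP is -21.9 kcal/mol; 1.3 kcal/mol apart, outside the margin. On the same geometries the more reliable ωB97M-V/def2-TZVP gives this step a reaction energy of -34.7 kcal/mol.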